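`C[S@@:2]([CH2:1][CH:6]=[CH2:4])=[N:5]C(=O)c1ccc(C(F)(F)F)cc1`

Question: which bonds change in the step drawn here, and what does the calculation give for it?

At the reacting sulfur S2 in `C[S@@:2]([CH2:1][CH:6]=[CH2:4])=[N:5]C(=O)c1ccc(C(F)(F)F)cc1>>C[S:2][N:5](C(=O)c1ccc(C(F)(F)F)cc1)[CH2:4][CH:6]=[CH2:1]`, the left side shows a methyl group, the methylene C1 of an allyl chain and a double bond to N5, and N5 bears a benzoyl group whose ring has a trifluoromethyl group para to the carbonyl. As drawn, from left to right, this step is a [2,3] rearrangement of an allyl sulfilimine to an N-allyl sulfenamide. The allyl chain of the reactant runs from C1 through the methine C6 to the terminal methylene C4, with its carbon-carbon double bond between C6 and C4. S2 is drawn as a stereocentre on the left and with no configuration on the right. The product on the right is a sulfenamide in which N5 has three partners: S2, the carbonyl carbon of the benzoyl group and the methylene C4. S2 there has two partners, N5 and the methyl group, and the sulfur-nitrogen bond is drawn single. C4-N5 is the new bond on the product side. C1-S2 breaks, and C1 is the terminal methylene of the chain on the right. C6-C1 rises to a double bond, and C4-C6 drops to a single bond.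

The comparison is of electronic energies in the gas phase; each reaction energy is taken between the reactant and the product, each at its lowest located minimum; both levels are run on one set of geometries, from B3LYP-D3(BJ)/def2-SVP. For this step the calculation gives a reaction energy of -20.9 kcal/mol at B3LYP-D3(BJ)/def2-SVP and of -14.3 kcal/mol at ωB97M-V/def2-TZVP: the reaction energy shifts by +6.6 kcal/mol. For this class (70 counted steps), shifts run from +5.8 kcal/mol to +8.2 kcal/mol in eight cases of ten, with a median of +6.8 kcal/mol; this step is among those counted and lies inside that span. With a further step of this class in hand, the reaction energy at ωB97M-V/def2-TZVP is estimated as the one at B3LYP-D3(BJ)/def2-SVP plus 6.8 kcal/mol; 1.4 kcal/mol is the margin, as far as that span reaches from the median; that margin is on the change of level alone. Applied to this step, the rule turns -20.9 kcal/mol into -14.1 kcal/mol (plus 6.8 kcal/mol), where ωB97M-V/def2-TZVP gives -14.3 kcal/mol, a gap of 0.2 kcal/mol, inside the margin; taken over unchanged, the value at B3LYP-D3(BJ)/def2-SVP would lie 6.6 kcal/mol from the one at ωB97M-V/def2-TZVP.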